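`C[Si](C)(C)[C:8](=[CH2:6])[CH2:5][Se@@:2](C)=[O:4]`

Se2 stands on the methylene carbon C5 and carries a methyl group and the oxygen O4. C5 is joined to C8, which bears a trimethylsilyl group and a double bond to the methylene end C6. The reaction as drawn is `C[Si](C)(C)[C:8](=[CH2:6])[CH2:5][Se@@:2](C)=[O:4]>>C[Si](C)(C)[C:8]([CH2:6][O:4][Se:2]C)=[CH2:5]`.

The step drawn here, read from left to right, is a [2,3]-sigmatropic rearrangement of an allylic sulfoxide or selenoxide (the Mislow-Evans type).

Which bonds change? C6-O4 forms and C5-Se2 breaks. In the same step, C8-C5 rises to a double bond, C6-C8 drops to a single bond and Se2-O4 drops to a single bond. The atoms O4, Se2, C5, C8 and C6 form a ring of five atoms at the transition state.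

What might these structures lead one to anticipate? The forecaster reasoned that C5-Se2 is weak and long and that the polarized selenium-oxygen bond makes O4 a strong nucleophile. It expected the trimethylsilyl group on C8 to stabilise a developing positive charge. That should lower the barrier somewhat. For the energy of reaction, the forecaster argued that the carbon-oxygen bond is much stronger than the carbon-selenium bond. Loss of the charge separation between selenium and oxygen should help as well. The shifted alkene should be roughly neutral. The step should therefore release energy clearly.

How high is the climb? Energies are given in electronic energy at ωB97M-V/def2-TZVP//B3LYP-D3(BJ)/def2-SVP in the gas phase, unless something else is named, and a barrier is counted from the reactant at its lowest located minimum. The calculation arrives at a barrier of 19.0 kcal/mol in electronic energy above the reactant at its lowest located minimum at ωB97M-V/def2-TZVP//B3LYP-D3(BJ)/def2-SVP in the gas phase. The blind forecast of 12.0 kcal/mol for the barrier in electronic energy above the reactant at its lowest located minimum at ωB97M-V/def2-TZVP//B3LYP-D3(BJ)/def2-SVP in the gas phase came out 7.0 kcal/mol too low.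

What happens when the kind of energy changes? The first correction brings a barrier of 18.2 kcal/mol in electronic energy with zero-point energy above the reactant at its lowest located minimum at ωB97M-V/def2-TZVP//B3LYP-D3(BJ)/def2-SVP in the gas phase. Next in line stands a barrier of 18.0 kcal/mol in enthalpy above the reactant at its lowest located minimum at ωB97M-V/def2-TZVP//B3LYP-D3(BJ)/def2-SVP in the gas phase.

The free energy of activation is the difference in free energy between the saddle point and the reactant. The computed values are a barrier of 17.7 kcal/mol in free energy (harmonic, 1 atm) above the reactant at its lowest located minimum at ωB97M-V/def2-TZVP//B3LYP-D3(BJ)/def2-SVP in the gas phase and, on the second standard state, a barrier of 17.7 kcal/mol in free energy (harmonic, 1 M) above the reactant at its lowest located minimum at ωB97M-V/def2-TZVP//B3LYP-D3(BJ)/def2-SVP in the gas phase. Treating the soft vibrations apart yields a barrier of 18.1 kcal/mol in free energy (low modes after Grimme, 1 atm) above the reactant at its lowest located minimum at ωB97M-V/def2-TZVP//B3LYP-D3(BJ)/def2-SVP in the gas phase. The same treatment on the second standard state yields a barrier of 18.1 kcal/mol in free energy (low modes after Grimme, 1 M) above the reactant at its lowest located minimum at ωB97M-V/def2-TZVP//B3LYP-D3(BJ)/def2-SVP in the gas phase.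

What do other levels make of the same geometries? In the calculation, with the saddle point and the minima on both sides kept as optimised at B3LYP-D3(BJ)/def2-SVP, the barrier in electronic energy above the reactant at its lowest located minimum in the gas phase comes to 13.0 kcal/mol at B3LYP-D3(BJ)/def2-SVP, 12.0 kcal/mol at B3LYP/6-31G(d), 19.0 kcal/mol at ωB97X-D/def2-SVP, 20.4 kcal/mol at ωB97X-D/def2-TZVP and 19.0 kcal/mol at ωB97M-V/def2-TZVP. Each of these can also be read as a shift. Going from B3LYP-D3(BJ)/def2-SVP to B3LYP/6-31G(d)//B3LYP-D3(BJ)/def2-SVP, in electronic energy in the gas phase, moves the barrier, counted from the reactant at its lowest located minimum, by 1.0 kcal/mol, which counts as about the same. In the same way, going from B3LYP-D3(BJ)/def2-SVP to ωB97X-D/def2-SVP//B3LYP-D3(BJ)/def2-SVP, in electronic energy in the gas phase, raises the barrier, counted from the reactant at its lowest located minimum, by 6.0 kcal/mol. The final comparison is that going from B3LYP-D3(BJ)/def2-SVP to ωB97X-D/def2-TZVP//B3LYP-D3(BJ)/def2-SVP, in electronic energy in the gas phase, raises the barrier, counted from the reactant at its lowest located minimum, by 7.4 kcal/mol.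

Solvent comes last. Going from the gas phase to a conductor-like polarizable continuum model of acetonitrile at B3LYP-D3(BJ)/def2-SVP, in electronic energy, raises the barrier, counted from the reactant at its lowest located minimum, by 1.6 kcal/mol. Beside it, going from the gas phase to the SMD (solvation model based on density) continuum model of acetonitrile at B3LYP-D3(BJ)/def2-SVP, in electronic energy, raises the barrier, counted from the reactant at its lowest located minimum, by 1.7 kcal/mol. For the second medium, going from the gas phase to a conductor-like polarizable continuum model of toluene at B3LYP-D3(BJ)/def2-SVP, in electronic energy, moves the barrier, counted from the reactant at its lowest located minimum, by 0.8 kcal/mol, which counts as about the same. Its partner result is that going from the gas phase to the SMD (solvation model based on density) continuum model of toluene at B3LYP-D3(BJ)/def2-SVP, in electronic energy, moves the barrier, counted from the reactant at its lowest located minimum, by 0.5 kcal/mol, which counts as about the same.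

Where does the step lead? The path ends with a reaction energy of -15.0 kcal/mol in electronic energy between the minima at the two ends of the path at B3LYP-D3(BJ)/def2-SVP in the gas phase. The calculation also yields a reaction energy of -12.9 kcal/mol in electronic energy between the minima at the two ends of the path at ωB97M-V/def2-TZVP//B3LYP-D3(BJ)/def2-SVP in the gas phase. The two sides show a reaction energy of -12.8 kcal/mol in electronic energy between the separate, relaxed molecules of the two sides at ωB97M-V/def2-TZVP//B3LYP-D3(BJ)/def2-SVP in the gas phase. On the energy of reaction, the blind forecast of -15.0 kcal/mol for the reaction energy in electronic energy between the separate, relaxed molecules of the two sides at ωB97M-V/def2-TZVP//B3LYP-D3(BJ)/def2-SVP in the gas phase came out 2.2 kcal/mol too low.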